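The bonds to be made and broken can be read off by atom label from the drawing: `c1ccc([C:7](=[O:1])[N-:4][N+:9]#[C:2]c2ccncc2)cc1>>c1ccc(-[c:7]2[o:1][c:2](-c3ccncc3)[n:9][n:4]2)cc1`. The step drawn here, read from left to right, is a ring closure of an N-acyl nitrile imine to a 1,3,4-oxadiazole.

The new bond is C2-O1, and no bond between the labelled atoms is lost outright; the other changes are changes of bond multiplicity. The reactant is an open chain of atoms between two rings. A phenyl group stands on C7, C7 is double-bonded to O1 and singly bonded to N4, N4 is bonded to N9, and N9 is triple-bonded to C2. C2 carries a pyridine ring, joined through the carbon opposite the ring nitrogen, as its one substituent. N4 bears the negative formal charge and N9 the positive one, and the molecule is neutral overall. O1 is the carbonyl oxygen. In the product O1 is bonded to both C2 and C7, and the chain has become a five-membered ring of two carbons, two nitrogens and one oxygen, with no formal charges left. C7-O1 drops to a single bond. N4-C7 rises to a double bond. C2-N9 is drawn triple in the reactant and double in the product.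

As its zero a barrier has the reactant at its lowest located minimum; the geometries are those optimised in the gas phase, and a solvent model enters by single-point energies on them; the barriers told here are electronic energies, all at B3LYP-D3(BJ)/def2-SVP. For this step a barrier of 6.3 kcal/mol in the gas phase stands beside one of 7.9 kcal/mol in a conductor-like polarizable continuum model of acetonitrile; that makes a shift of +1.6 kcal/mol. Looking at all 134 counted steps of this class, the barrier shifts by a median of +1.5 kcal/mol, in eight of ten steps by +0.6 kcal/mol to +1.9 kcal/mol; this step is one of the counted; it lies within that span. Where a further step of this class comes in, the estimate of the barrier in the conductor-like model of acetonitrile is the value in the gas phase plus 1.5 kcal/mol, the margin being 0.9 kcal/mol, the farthest that the span runs from its median; the margin is on the shift alone, not on how true the continuum model is; the margin of this class is larger than half of its median shift (0.9 kcal/mol against 1.5 kcal/mol): in eight of ten counted steps the barrier shifts the same way, by +0.6 kcal/mol at one end and +1.9 kcal/mol at the other. Taking this step as the case, 6.3 kcal/mol plus 1.5 kcal/mol is 7.8 kcal/mol, while the conductor-like model of acetonitrile gives 7.9 kcal/mol; the two lie 0.1 kcal/mol apart, inside the margin; with nothing added the gap would be 1.6 kcal/mol.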